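In `[H]/[N:7]=[C:2](/[CH:5]=[CH:3]\C)[NH:8]C>>C[CH:3]([CH:5]=[C:2]=[NH:7])[NH:8]C`, C2 bears the imine nitrogen N7 with its hydrogen, the methylamino nitrogen N8, and the propenyl chain through C5; the other alkene carbon of that chain, C3, carries a methyl group and a hydrogen.

Sorted by what happens to the bonds, this step stands with steps that start from one molecule, from two public data sets, recomputed at one level, in which likewise a carbon-nitrogen bond forms, a carbon-nitrogen bond breaks, a carbon-carbon single bond becomes a double bond and a carbon-carbon double bond becomes a single bond. The class takes in which changing bonds share an atom and leaves out all else in a structure; in size the members go up to 9 non-hydrogen atoms.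

What is the starting molecule? It is an amidine with an alkenyl group on its central carbon: C2 is double-bonded to N7 and single-bonded to N8, and N8 bears a hydrogen and a methyl group. C5 bears one hydrogen and is double-bonded to C3. C3 holds no nitrogen in this structure.

What does the step do to these atoms? The two structures are isomers, and the methylamino group changes carbon, from C2 to C3. The N8-C2 bond breaks and the N8-C3 bond forms. C5-C3 drops to a single bond, and C2-C5 rises to a double bond.

Which atoms make up the ring at the saddle point? N8, C2, C5 and C3 form a ring of four atoms there, and N7 lies outside it.

What is new in the product? `C[NH:8][CH:3](C)[CH:5]=[C:2]=[NH:7]` is a ketenimine: C2 bears two double bonds, to C5 and to N7, and no other group. C3 is now a saturated carbon bearing the methylamino group.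

Measured from the minimum at the reactant end of the path, the two barriers share one level, B3LYP-D3(BJ)/def2-SVP in the gas phase, which also gave geometries and harmonic frequencies; in this class one molecule passes through the saddle point. The zero-point energy is the vibrational energy left at absolute zero; the saddle point's share less the starting point's is added to the electronic barrier. This step's barrier goes from 64.5 kcal/mol in electronic energy to 62.6 kcal/mol with zero-point energy: by -1.9 kcal/mol. 165 steps of the class are counted: their median correction is -1.8 kcal/mol, and four of five run from -2.9 kcal/mol to -1.1 kcal/mol; this step's correction lies inside that range. With 1.8 kcal/mol taken off, the electronic barrier met the barrier with zero-point energy within 1.1 kcal/mol in at least four of five counted steps; the same serves for a further step of the class. 64.5 kcal/mol less 1.8 kcal/mol leaves 62.7 kcal/mol; computed: 62.6 kcal/mol; the gap, 0.1 kcal/mol, lies inside the margin.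

How often such an estimate holds was counted on some computed cases of the class; for further cases it may hold less often.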